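Notes to self on the ring closure of `C=C/C=C/COC/C=C/C(F)(F)F` to `FC(F)(F)[C@@H]1CC=C[C@H]2COC[C@@H]12`. What the forecaster could see: the two structures, the list of bonds that change, the method and the cis shape of the saddle point. What it could not see: any number from the calculation.

Reading the drawing with labels, `FC(F)(F)/[CH:8]=[CH:9]/COC/[CH:5]=[CH:1]/[CH:7]=[CH2:6]`. The butadiene end runs C6, C7, C1, C5. The other alkene is C8 and C9, with the trifluoromethyl group on C8. A methylene, an oxygen and a methylene link C5 to C9. Two bonds form: C6-C8 and C5-C9. In the product the ether oxygen sits in a five-membered ring, fused to a six-membered carbocycle that keeps one double bond.

Now the forecast. The forecaster reasoned that the short tether would keep C5 and C9 near each other, so that this bond should be the more developed one at the saddle point. It reasoned further that the trifluoromethyl group would pull electron density out of the alkene, so that C9 should be the carbon attacked first and the bond to C8 should trail. The forecaster therefore expected a short C5-C9 contact and an appreciably longer C6-C8 contact. With one bond developed and the other trailing, the forecaster judged that the transition state should be central. For the barrier, the forecaster thought the trifluoromethyl group would help only to a moderate degree. It also thought that closing the ether ring would cost something, and that an extended reactant would have to fold up before reacting.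

On to the computed saddle point, distances to start with. The optimised structure has C6-C8 measuring 2.29 Å at the transition state. For this outer contact, the forecast of 2.50 Å for C6-C8 is 0.21 Å longer than the calculated value. The tethered pair comes next, with C5-C9 measuring 2.25 Å. The forecast of 2.05 Å for C5-C9 is 0.20 Å shorter than the calculated value.

How far along are the bonds? A convention is needed here: by bond order is meant the Wiberg bond order in the IAO basis, by charge the IAO charge, at B3LYP-D3(BJ)/def2-SVP. By that count the bond order of C6-C8 at the transition state, 0.34, and that of C5-C9, 0.33, are about the same. Averaged over the pair, the two forming bonds have made 33% of their change in bond order on average at the transition state. The calculation also assigns a synchronicity of 0.98 at the transition state, and the path has a single stage. On the position along the path, the blind forecast that the transition state would be central does not hold: this is an early transition state.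

Energies last, and their convention: what follows is electronic energy at ωB97M-V/def2-TZVP on geometries from B3LYP-D3(BJ)/def2-SVP in the gas phase wherever nothing else is named, with each barrier counted from the reactant at its lowest located minimum. The overall change is a reaction energy in electronic energy between the separate, relaxed molecules of the two sides at ωB97M-V/def2-TZVP//B3LYP-D3(BJ)/def2-SVP in the gas phase that comes to -41.1 kcal/mol. The climb comes out as a barrier of 25.8 kcal/mol in electronic energy above the reactant at its lowest located minimum at ωB97M-V/def2-TZVP//B3LYP-D3(BJ)/def2-SVP in the gas phase. Set against that number, the blind forecast of 25.0 kcal/mol for the barrier in electronic energy above the reactant at its lowest located minimum at ωB97M-V/def2-TZVP//B3LYP-D3(BJ)/def2-SVP in the gas phase lies 0.8 kcal/mol under the calculated value and counts as a hit.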